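I start where the forecaster started, at the drawing: `C[C:3](c1cccc(Cl)c1)=[CH2:1].C[C:2](=[O:4])[O:8][OH:7]>>C[C@@:3]1(c2cccc(Cl)c2)[CH2:1][O:7]1.C[C:2]([OH:4])=[O:8]`. The step drawn here, read from left to right, is an epoxidation of an alkene by a peracid (the Prilezhaev reaction). Partner A is `[CH2:1]=[C:3](C)c1cccc(Cl)c1`, which bears C1 and C3, and partner B is `C[C:2](=[O:4])[O:8][OH:7]`, which bears C2, O4, H7, O7 and O8.

The forecaster reasoned that the methyl group and the aryl ring on C3 should raise the electron density of the double bond. It expected the chlorine on that ring to offset part of this. The forecaster judged partner B a moderately strong oxygen donor. It expected a barrier somewhat below that of an unactivated alkene.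

Now I read the bonds off the drawing myself. C3 carries the methyl group and the meta-chlorophenyl ring. C1 is a bare methylene end. O7 is the outer oxygen of the peroxide unit, and it holds H7. O4 is the carbonyl oxygen on C2. C1-O7 and C3-O7 form, so O7 moves across to the alkene. C1-C3 drops to a single bond. O7-O8 breaks. O7-H7 breaks and H7-O4 forms, so the proton ends up on the old carbonyl oxygen. C2-O4 drops to a single bond, and O8-C2 rises to a double bond.

The forecaster reasoned that C3 should stabilise positive charge better than the bare C1. It expected C1-O7 to form further along, while C3-O7 would stay longer. The forecaster assumed that both forming bonds would still be long at the saddle point. It expected the peroxide cleavage to be only partial and the proton to have hardly moved. The forecaster concluded that the transition state would be early.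

I turn to the calculation now and take one item at a time. The path has a single stage, and the saddle point has a single imaginary frequency of 452i cm-1.

My yardstick is the product ring, which has C1-O7 measuring 1.44 Å at the product end of the path and C3-O7 measuring 1.45 Å. Back at the saddle point, the optimised structure has C1-O7 measuring 1.95 Å at the transition state. The forecast of 2.05 Å for C1-O7 was 0.10 Å too long, which counts as a hit. I go to the substituted carbon, where the structure shows C3-O7 measuring 2.32 Å. The forecast of 2.35 Å for C3-O7 was 0.03 Å too long, which counts as a hit.

The peroxide unit is my next stop. It has O7-O8 measuring 1.43 Å at the reactant end of the path and O7-O8 measuring 1.83 Å at the transition state. For the proton I look at both of its contacts. The path has O7-H7 measuring 0.99 Å at the reactant end of the path and O7-H7 measuring 1.01 Å at the transition state. On the carbonyl side stands H7-O4 measuring 1.65 Å.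

I want one common scale for all of these bonds. The bond orders are of Wiberg's kind, in the IAO basis and the charges are IAO charges, at B3LYP-D3(BJ)/def2-SVP. C1-O7 stands at 42% of its change in bond order at the transition state, and C3-O7 stands at 20% of its change in bond order. On the peroxide unit, O7-O8 stands at 47% of its change in bond order. For the proton, O7-H7 stands at 8% of its change in bond order, and H7-O4 stands at 11% of its change in bond order. Along the path H7-O4 and O7-H7 change together. Two overall figures remain. On average the several forming and breaking bonds stand at 26% of their change in bond order at the transition state, with a synchronicity of 0.63 at the transition state. That settles my next question, the place of the saddle point on the path. The blind forecast that the transition state would be early holds: the transition state is early.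

Now the orbitals of the two partners. The gap from the HOMO of partner A to the LUMO of partner B at B3LYP-D3(BJ)/def2-SVP, 6.0 eV, is smaller than the gap from the HOMO of partner B to the LUMO of partner A at B3LYP-D3(BJ)/def2-SVP, 6.6 eV. How much charge moves? Partner A has given up 0.32 e of charge at the transition state, and partner B has taken up 0.32 e of charge at the transition state. I check one atom of the peroxide unit, and the calculation places a charge of -0.16 e on O8 at the reactant end of the path and a charge of -0.33 e on O8 at the transition state.

Energies enter now. Energies are given in electronic energy at M06-2X/def2-TZVP//B3LYP-D3(BJ)/def2-SVP in the gas phase, unless something else is named, and a barrier is counted from the complex of the two partners. What does each partner pay to reach the geometry of the saddle point? The electronic distortion energy of partner A at B3LYP-D3(BJ)/def2-SVP in the gas phase, 2.1 kcal/mol, is smaller than that of partner B, 25.9 kcal/mol. Set against that stands an electronic interaction energy of -17.0 kcal/mol between the two distorted partners at the transition state at B3LYP-D3(BJ)/def2-SVP in the gas phase. The whole step comes with a -55.8 kcal/mol reaction energy in electronic energy between the minima at the two ends of the path at M06-2X/def2-TZVP//B3LYP-D3(BJ)/def2-SVP in the gas phase.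

One item is left, the height of the saddle point itself. Keeping the structures of the saddle point and of the minima on both sides as B3LYP-D3(BJ)/def2-SVP gave them, the barrier in electronic energy above the complex of the two partners in the gas phase is 21.7 kcal/mol at B3LYP-D3(BJ)/def2-SVP, 33.8 kcal/mol at M06-2X/6-311+G(d,p), 24.6 kcal/mol at PBE0-D3(BJ)/def2-SVP, 27.9 kcal/mol at ωB97X-D/6-311+G(d,p) and 34.2 kcal/mol at M06-2X/def2-TZVP. The blind forecast of 14.0 kcal/mol for the barrier in electronic energy above the complex of the two partners at M06-2X/def2-TZVP//B3LYP-D3(BJ)/def2-SVP in the gas phase was 20.2 kcal/mol too low. M06-2X/def2-TZVP puts the barriers of this class too high, and here B3LYP-D3(BJ)/def2-SVP happens to be the better guide: in the gas phase it gives this step an electronic barrier of 21.7 kcal/mol above the complex of the two partners.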